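The reaction as drawn is `C/C(C(=O)N(C)C)=[C:9]1/[CH2:6][C:5](=O)[O:3]1>>CC(C(=O)N(C)C)=[C:9]=[CH2:6].O=[C:5]=[O:3]`. As drawn, from left to right, this step is a loss of carbon dioxide from a 4-alkylidene beta-lactone to an allene.

The reactant `C/C(C(=O)N(C)C)=[C:9]1/[CH2:6][C:5](=O)[O:3]1` is a single molecule with a four-membered ring of three carbons and one oxygen. C5 is the carbonyl carbon of that ring, and O3 is the ring oxygen that links it to C9. C6 is a methylene group between C5 and C9. C9 is the ring carbon of an exocyclic carbon-carbon double bond. The outer carbon of that double bond carries a methyl group and a dimethylamide group. The product side holds two molecules. One is the allene `[CH2:6]=[C:9]=C(C)C(=O)N(C)C`, in which C6 is the methylene end and C9 the middle carbon. The other is carbon dioxide `O=[C:5]=[O:3]`, in which C5 is the carbon and O3 one of the two oxygens. Two bonds of the ring break: C6-C5 and O3-C9, which share no atom. The drawing shows no new bond between atoms that are unconnected in the reactant. C6-C9, a single bond in the ring, rises to a double bond in the allene. C5-O3, also a single bond in the ring, rises to a double bond in carbon dioxide.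

Both reaction energies are differences between the separate, relaxed molecules of the two sides, product side less reactant side; geometries, harmonic frequencies and energies are all computed at B3LYP-D3(BJ)/def2-SVP in the gas phase; the class is one in which one molecule becomes two. The electronic reaction energy of this step, 0.5 kcal/mol, becomes -2.6 kcal/mol with zero-point energy: the correction amounts to -3.1 kcal/mol. Zero-point energy is what vibrations hold even at absolute zero; where one molecule splits, some of its vibrations turn into translation and rotation of the two parts, which takes from the product side's zero-point energy. Over all 8,144 computed steps in which one molecule becomes two, whatever their class, none larger than 24 non-hydrogen atoms, the correction has a median of -3.8 kcal/mol, and four in five lie between -5.0 kcal/mol and -2.4 kcal/mol; where no class is known, take 3.8 kcal/mol off the electronic reaction energy and keep a margin of 1.4 kcal/mol. Among 60 counted steps of this class the median correction is -3.1 kcal/mol; -3.3 kcal/mol to -2.9 kcal/mol holds four in five; the step told here stands inside that range. For a further step of the class: take 3.1 kcal/mol off its electronic reaction energy to obtain the one with zero-point energy; margin 0.2 kcal/mol (how far that range reaches from its median); the two margins come from how far the corrections scatter; the error of the level itself is in neither. The coarser rule, worked on this step, gives -3.3 kcal/mol where the calculation has -2.6 kcal/mol: 0.7 kcal/mol apart, inside the coarser rule's margin of 1.4 kcal/mol. The class's rule on this step: 0.5 kcal/mol less 3.1 kcal/mol gives -2.6 kcal/mol, which is the computed value to the tenth; of the two the class's rule lands nearer.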